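Notes to self on this step. The forecaster saw the structures, the bonds that change, the level, the medium and what was asked, and it saw no number from the calculation. So start where it started. The step as drawn is `N[CH:8]([C:2](=O)O)[CH2:7][OH:9]>>N[CH:8]([OH:9])[CH2:7][C:2](=O)O`.

Read the left side first: C8 carries the amino group, the carboxyl carbon C2 and C7, and C7 carries the hydroxyl oxygen O9. On the right side, C8 carries the amino group and O9, and C7 carries C2, so the carboxyl group and the hydroxyl group have traded carbons. Two bonds break, C8-C2 and C7-O9. Two bonds form, C7-C2 and C8-O9. At the transition state the reacting atoms form a ring of four atoms, with C7, C2, C8 and O9 in that order round the ring.

Now the forecast, in its own order. The forecaster pictured C2 passing from C8 to C7 and O9 passing from C7 to C8 in one concerted double shift. It reasoned that both groups would have to bridge the same carbon-carbon bond at once. It thought that such a swap of two sigma bonds would be orbitally awkward with no pi system to help. The forecaster judged that this awkwardness would fix the height of the barrier.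

For the lengths, the forecaster judged O9 to be a better bridging atom than a carboxyl carbon. It reasoned that the lone pairs of O9 would give it that advantage. It expected O9 to sit nearly symmetrically between C7 and C8. Both partial bonds to O9 would be strongly stretched single bonds. It expected the amino group on C8 to help the forming C8-O9 bond, and it guessed that bond to be the shorter of the two. For the position, the forecaster assumed an exchange close to thermoneutral. It concluded that the transition state should lie midway along the path, and it called that position central.

Now the calculation, and energies come into it. Unless something else is named, an energy here is an electronic energy at ωB97M-V/def2-TZVP on geometries from B3LYP-D3(BJ)/def2-SVP in the gas phase, and a barrier is counted from the minimum at the reactant end of the path. The step crosses a saddle point with a single imaginary frequency of 857i cm-1, and the path has a single stage. The climb to that saddle point is the first thing to settle. Keeping the structures of the saddle point and of the minima on both sides as B3LYP-D3(BJ)/def2-SVP gave them, the barrier in electronic energy above the minimum at the reactant end of the path in the gas phase is 93.5 kcal/mol at B3LYP-D3(BJ)/def2-SVP, 97.4 kcal/mol at M06-2X/def2-TZVP and 95.2 kcal/mol at ωB97M-V/def2-TZVP. The blind forecast of 75.0 kcal/mol for the barrier in electronic energy above the minimum at the reactant end of the path at ωB97M-V/def2-TZVP//B3LYP-D3(BJ)/def2-SVP in the gas phase lies 20.2 kcal/mol under the calculated value. Across the whole step there is a reaction energy of -5.7 kcal/mol in electronic energy between the minima at the two ends of the path at ωB97M-V/def2-TZVP//B3LYP-D3(BJ)/def2-SVP in the gas phase. At this level and between these minima, the step is more downhill than the nearly thermoneutral exchange that the forecaster assumed.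

Next the geometry, beginning with the bond that O9 gives up. The structures have C7-O9 measuring 1.40 Å at the reactant end of the path and C7-O9 measuring 1.87 Å at the transition state. The forecast of 1.95 Å for C7-O9 is 0.08 Å longer than the calculated value and counts as a hit. Now the bond that O9 makes to C8. Here the structures have C8-O9 measuring 1.42 Å at the product end of the path and C8-O9 measuring 2.18 Å at the transition state. The forecast of 1.90 Å for C8-O9 is 0.28 Å shorter than the calculated value. The guess that C8-O9 would be the shorter of the two partial bonds to O9 does not hold: it is the longer. The carboxyl carbon comes next. Its old bond has C8-C2 measuring 1.52 Å at the reactant end of the path and C8-C2 measuring 2.41 Å at the transition state. Its new bond has C7-C2 measuring 1.51 Å at the product end of the path and C7-C2 measuring 2.10 Å at the transition state.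

The bond orders are of Wiberg's kind, in the IAO basis and the charges are IAO charges, at B3LYP-D3(BJ)/def2-SVP. With those in hand, take the two bonds that break. The bond order of C7-O9 at the transition state, 0.42, is larger than that of C8-C2, 0.14. C8-C2 stands at 86% of its change in bond order at the transition state, and C7-O9 stands at 61% of its change in bond order. C8-C2 is further along than C7-O9 at the transition state. The two bonds that form come next. The bond order of C7-C2 at the transition state, 0.35, is larger than that of C8-O9, 0.20. C7-C2 stands at 36% of its change in bond order at the transition state, and C8-O9 stands at 19% of its change in bond order. Around each migrating group, along the path C8-C2 changes before C7-C2, and along the path C8-O9 lags behind C7-O9.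

The motion across the saddle point is worth a line. C7-C2 makes up 41% of the stretching of the four forming and breaking bonds in the imaginary mode, and C7-O9 makes up 41% of the stretching of the four forming and breaking bonds in the imaginary mode. C8-C2 makes up 10% of the stretching of the four forming and breaking bonds in the imaginary mode, and C8-O9 makes up 8% of the stretching of the four forming and breaking bonds in the imaginary mode.

Charges on the ring atoms come next. The oxygen has -0.54 e on O9 at the reactant end of the path and -0.72 e on O9 at the transition state. The carboxyl carbon has 0.50 e on C2 at the reactant end of the path and 0.30 e on C2 at the transition state. The carbon that receives it has -0.02 e on C7 at the reactant end of the path and -0.12 e on C7 at the transition state. The carbon that receives the oxygen has -0.06 e on C8 at the reactant end of the path and 0.14 e on C8 at the transition state.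

That leaves the question of where the saddle point lies along the path. The four forming and breaking bonds have made 51% of their change in bond order on average. The blind forecast that the transition state would be central holds: this is a central transition state.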